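The case comprises the 4-chlorophenyl member, `C[N+:4]([C-:9](c1ccc(Cl)cc1)[CH:2]=[CH2:1])=[CH2:8]>>C[N:4]1[C:9](c2ccc(Cl)cc2)=[CH:2][CH2:1][CH2:8]1`, and the 2-fluorophenyl member, `C[N+:4]([C-:9](c1ccccc1F)[CH:2]=[CH2:1])=[CH2:8]>>C[N:4]1[C:9](c2ccccc2F)=[CH:2][CH2:1][CH2:8]1`.

The pair shown is made of two reactions of a single class: from left to right as drawn, a 1,5-electrocyclisation of a C-vinyl azomethine ylide each time.

Both reactions lead from one open-chain framework to one ring framework. On the left-hand side of each, N4 bears a positive formal charge and a methyl group, and it is joined by a double bond to the methylene carbon C8 and by a single bond to C9. C9 bears a negative formal charge and carries the aryl group and a vinyl unit, whose carbons are C2 and C1. The right-hand side of each is a neutral five-membered ring. Its members are N4, C9, C2, C1 and C8.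

The right-hand side has one bond that the left-hand side lacks: C8-C1 forms and closes the ring. N4-C8 drops to a single bond, C2-C1 drops to a single bond, and C9-C2 rises to a double bond. The formal charges on N4 and C9 are gone.

The one group changed is the aryl group, which sits on C9 on both sides of each reaction, so it stands directly on an atom whose bond to C2 changes. The 4-chlorophenyl member has chlorine at the para position of that ring, and the 2-fluorophenyl member has fluorine at an ortho position.

Neither the level nor the medium changes: each number is a reaction energy at B3LYP-D3(BJ)/def2-SVP in the gas phase; the structures of reactants and products were optimised once, at B3LYP-D3(BJ)/def2-SVP, and their harmonic frequencies come from that level too; reaction energies are ranked with their signs, the more negative being the lower, and not ranked at 1.0 kcal/mol or less apart; both reaction energies are defined alike: the difference between the reactant and the product, each at its lowest located minimum, with the left-hand side subtracted; free energy is meant at 298.15 K, with each molecule as an ideal gas at 1 atm.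

Taken in electronic energy, the reaction energy is -38.5 kcal/mol in the 4-chlorophenyl member's case and -36.6 kcal/mol in the 2-fluorophenyl member's, so that the 4-chlorophenyl member lies 1.9 kcal/mol lower.

In free energy the reaction energy of the 4-chlorophenyl member is -35.8 kcal/mol and that of the 2-fluorophenyl member -34.1 kcal/mol; the difference comes to 1.7 kcal/mol, and the lower value belongs to the 4-chlorophenyl member.

On paper, the 2-fluorophenyl member's reaction forwards and the 4-chlorophenyl member's backwards add up to an exchange, whose energy is the 2-fluorophenyl member's reaction energy less the 4-chlorophenyl member's.

The shifts from electronic energy to free energy are +2.7 kcal/mol (the 4-chlorophenyl member) and +2.5 kcal/mol (the 2-fluorophenyl member); the difference was +1.9 kcal/mol and becomes +1.7 kcal/mol: a change of 0.2 kcal/mol.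

Within the class (122 counted pairs from 78 reactions), one reaction energy shifts by 2.7 kcal/mol and a pair's difference by 0.3 kcal/mol (median sizes); in eight pairs out of ten the difference changes by 0.9 kcal/mol at most; a lower member is named in electronic energy in 107 pairs; in free energy that member stays lower in 100, gives way in none, and the call is too close in 7; that count includes this pair.

Given a further pair from this class, the difference in free energy can be put equal to the one in electronic energy, a rule that is off by 0.9 kcal/mol or less eight times out of ten; the ranking is kept in 100 of 107 ranked pairs; for a single reaction energy the median shift is 2.7 kcal/mol, two times the difference's 0.3 kcal/mol or more; what is measured is the change of the kind of energy, not the error of the harmonic treatment.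

Held against that rule, this pair's difference changes by 0.2 kcal/mol, within the rule's 0.9 kcal/mol; and the 4-chlorophenyl member keeps the lower reaction energy from electronic energy to free energy.

How often such an estimate holds was counted on some computed cases of the class; for further cases it may hold less often.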